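`Br[C:6]#[N+:4][O-:2].C=CC(=O)OC[CH:5]=[CH2:1]`

The bonds to be made are C6-C1 and O2-C5, and the reaction that makes them is `Br[C:6]#[N+:4][O-:2].C=CC(=O)OC[CH:5]=[CH2:1]>>C=CC(=O)OC[C@H:5]1[O:2][N:4]=[C:6](Br)[CH2:1]1`. No bond breaks outright here, so the work lies in two new bonds and in what happens to the multiple bonds beside them. The bromine-bearing partner is bromonitrile oxide, a chain of four atoms: bromine on C6, C6 triple-bonded to N4, and N4 bonded to O2. As drawn, N4 carries a plus charge and O2 a minus charge. The reacting unit of this partner therefore has C6 at one end and O2 at the other.

The second partner is allyl acrylate, which has two carbon-carbon double bonds. One stands in the acrylate part, next to the carbonyl group. The other is the allyl double bond C1-C5, with C1 as the terminal methylene and C5 as the carbon attached to the methylene on the ester oxygen. The allyl double bond is the one that reacts as drawn, while the acrylate double bond and the ester group reach the product unchanged.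

Now I join the ends. C6 bonds to C1, and O2 bonds to C5. C1-C5 drops to a single bond, and C6-N4 drops to a double bond. O2 and N4 stay joined, and the formal charges are gone from the product as drawn. The product has a ring of five atoms, an isoxazoline, running O2, N4, C6, C1, C5 and back to O2. Bromine stays on C6, C1 is now a ring methylene, and C5 is a stereocentre carrying the side chain to the acrylate ester. At the transition state the reacting atoms form a ring of five atoms.

No structure was relaxed in a solvent: each number there rests on single points at the gas-phase geometries and is set against the gas phase; energies are electronic, at B3LYP-D3(BJ)/def2-SVP, the barrier counted from the complex of the two partners; 0.5 kcal/mol or less counts as about the same. For the closing of this ring the calculation finds a barrier of 11.7 kcal/mol in the gas phase. In the conductor-like model acetonitrile lowers the barrier by 0.5 kcal/mol and toluene lowers it by 0.2 kcal/mol: both count as about the same as in the gas phase. In SMD acetonitrile lowers the barrier by 1.3 kcal/mol and toluene lowers it by 0.6 kcal/mol. The two continuum models part most for acetonitrile: SMD gives a barrier 0.8 kcal/mol lower than the conductor-like model. By charge is meant the IAO charge. The labelled atoms are C1 and C5 of the allyl double bond and C6, N4 and O2 of the bromonitrile oxide; at them C6-C1 and O2-C5 form, C1-C5 drops to a single bond and C6-N4 drops to a double bond. Signs aside, the labelled atoms bear 0.22 e less charge at the transition state than at the reactant end of the path. Of every 100 steps computed alike whose labelled atoms bear over 0.10 e less charge, signs aside, at the transition state, acetonitrile in the conductor-like model lowers the barrier in 31, leaves it about the same in 35 and raises it in 34: this step is one of the 35 with about the same barrier; in SMD acetonitrile lowers this step's barrier.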